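The forecaster thought of the atoms first: which ones would end up joined? Here they are: `CC(=O)[C:9](C)=[N+:3]=[N-:4].c1coc([C:7]#[CH:8])c1>>CC(=O)[C@@:9]1(C)[N:3]=[N:4][C:7](c2ccco2)=[CH:8]1`. As drawn, from left to right, this step is a 1,3-dipolar cycloaddition of a diazo compound to an alkyne. Partner A is `CC(=O)[C:9](C)=[N+:3]=[N-:4]`, which bears N3, N4 and C9, and partner B is `[CH:8]#[C:7]c1ccco1`, which bears C7 and C8.

I read the drawing before anything else. C9 carries a methyl group and an acetyl group, and it is bonded to N3, which is bonded to N4. C7 carries the furyl ring. C8 is the terminal carbon of the alkyne. Two bonds form: C9-C8 and N4-C7. The new ring has five atoms: C9, N3, N4, C7 and C8. That much I can commit to from the structures alone.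

Now the forecaster's reasoning. The forecaster reasoned, mistakenly, that the acetyl group would make C9 the electron-poor end of the three-atom unit, when in a diazo compound that carbon remains the nucleophilic end. It thought that the furyl ring would stabilise positive charge on C7, which would leave C8 as the electron-rich end of the alkyne. The forecaster concluded that the strongest orbital match should join C9 and C8. It expected that bond to be the shorter one at the transition state, with N4-C7 longer.

The height of the barrier came next. The forecaster reasoned that the acyl group should dampen the nucleophilicity of the three-atom unit. It thought the furyl alkyne would be only mildly activated. It expected no strong push from either side. It also reasoned that a terminal alkyne and a narrowed frontier gap should help. It guessed a value for the barrier from that balance. The forecaster pictured both new bonds still long and the alkyne only starting to bend. It reasoned that the cyclic electron shift would be well under way, and it expected a central transition state.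

I turn to the calculation. It locates a saddle point with a single imaginary frequency of 454i cm-1. The path has a single stage.

I take the lengths one bond at a time. The optimised structure has C9-C8 at 2.19 Å at the transition state. The forecast of 2.25 Å for C9-C8 came out 0.06 Å too long, which counts as a hit. The other new bond stands at N4-C7 at 2.32 Å. The forecast of 2.55 Å for N4-C7 came out 0.23 Å too long. The product end closes the ring with C9-C8 at 1.50 Å at the product end of the path and N4-C7 at 1.43 Å.

What does the motion across the saddle point look like? C9-C8 makes up 61% of the stretching of the two forming bonds in the imaginary mode, and N4-C7 makes up 39% of the stretching of the two forming bonds in the imaginary mode.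

Lengths are one measure. Bond orders are the next. Bond orders are Wiberg bond orders in the IAO basis and charges are IAO charges, at B3LYP-D3(BJ)/def2-SVP. The new bonds show C9-C8 with a bond order of 0.31 at the transition state and N4-C7 with a bond order of 0.25. Among the bonds already drawn, I read C9-N3 with a bond order of 1.24, C8-C7 with a bond order of 2.43 and N3-N4 with a bond order of 2.29. C9-C8 has covered 31% of the way to its product bond order, and N4-C7 has covered 23% of the way to its product bond order. The two forming bonds have made 27% of their change in bond order on average. Where on the path does that place the saddle point? The blind forecast that the transition state would be central does not hold: this is an early transition state.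

How much charge crosses between the molecules? Partner A has given up 0.10 e of charge at the transition state, and partner B has taken up 0.10 e of charge at the transition state. I check the frontier orbitals as well. The gap from the HOMO of partner B to the LUMO of partner A at B3LYP-D3(BJ)/def2-SVP, 4.2 eV, is smaller than the gap from the HOMO of partner A to the LUMO of partner B at B3LYP-D3(BJ)/def2-SVP, 5.6 eV.

Energies remain. Unless the sentence names something else, read every energy as electronic energy at ωB97M-V/def2-TZVP on geometries from B3LYP-D3(BJ)/def2-SVP in the gas phase and every barrier as measured from the separated molecules. The step ends with a -52.5 kcal/mol reaction energy between the separate, relaxed molecules of the two sides, in electronic energy at ωB97M-V/def2-TZVP//B3LYP-D3(BJ)/def2-SVP in the gas phase. Now I split the climb into its parts. The 18.2 kcal/mol of electronic energy to distort partner A, the 10.0 kcal/mol of electronic energy to distort partner B and the electronic interaction energy of -17.3 kcal/mol between them add up to the barrier of 10.9 kcal/mol in electronic energy above the separated molecules at B3LYP-D3(BJ)/def2-SVP in the gas phase. One last question: how high is the barrier across the levels? With the saddle point and the minima on both sides kept as optimised at B3LYP-D3(BJ)/def2-SVP, the barrier in electronic energy above the separated molecules in the gas phase comes to 10.9 kcal/mol at B3LYP-D3(BJ)/def2-SVP, 12.6 kcal/mol at M06-2X/6-31G(d), 10.1 kcal/mol at PBE0-D3(BJ)/def2-SVP, 12.5 kcal/mol at PBE0-D3(BJ)/def2-TZVP and 14.1 kcal/mol at ωB97M-V/def2-TZVP. The blind forecast of 19.0 kcal/mol for the barrier in electronic energy above the separated molecules at ωB97M-V/def2-TZVP//B3LYP-D3(BJ)/def2-SVP in the gas phase came out 4.9 kcal/mol too high.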